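Groups at the reacting atoms, as drawn in `COC(=O)[c:3]1c(=O)o[cH:1][cH:5][cH:4]1.CC(=O)O[CH:8]=[CH2:7]>>COC(=O)[C@:3]12C(=O)O[C@H:1]([CH:5]=[CH:4]1)[CH2:7][C@@H:8]2OC(C)=O`: on the pyrone, C3 carries a methyl ester group and is also bonded to the lactone carbonyl carbon, while C1 carries one hydrogen and is bonded to the ring oxygen. On the alkene, C8 carries one hydrogen and the acetate oxygen, and C7 is a methylene end with two hydrogens. The step drawn here, read from left to right, is a Diels-Alder reaction of a 2-pyrone with an alkene.

The pyrone `COC(=O)[c:3]1[cH:4][cH:5][cH:1]oc1=O` is a six-membered ring of five carbons and one oxygen. C4 and C5, each with one hydrogen, link C3 to C1, and the drawn double bonds of the ring are C3-C4 and C5-C1. The partner `[CH2:7]=[CH:8]OC(C)=O` is vinyl acetate, with its double bond between C8 and C7. The ester-bearing C3 pairs with the acetate-bearing C8, and the oxygen-bound C1 pairs with the methylene end C7. Two bonds form: C3-C8 and C1-C7. C8-C7, C3-C4 and C5-C1 each drop to a single bond, and C4-C5 rises to a double bond.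

New in the product `COC(=O)[C@:3]12[CH:4]=[CH:5][C@H:1]([CH2:7][C@@H:8]1OC(C)=O)OC2=O` is a six-membered carbon ring through C3, C4, C5, C1, C7 and C8, bridged across C3 and C1 by the lactone unit. C3 now bears four carbons and no hydrogen, and C7 is a methylene link between C1 and C8.

On geometries from B3LYP-D3(BJ)/def2-SVP throughout: electronic energies in the gas phase, with barriers from the separated molecules. At B3LYP-D3(BJ)/def2-SVP this step's barrier is 9.7 kcal/mol, at B3LYP-D3(BJ)/def2-TZVP 15.5 kcal/mol: a move by +5.8 kcal/mol. The class's own record, 180 steps computed alike: a median move of +4.8 kcal/mol, eight of ten from +4.0 kcal/mol to +6.1 kcal/mol: this step lies inside that span. An estimate for a next step of the class computed alike: its barrier at B3LYP-D3(BJ)/def2-SVP and the class's median on top, 1.3 kcal/mol either way, for the barrier at B3LYP-D3(BJ)/def2-TZVP; eight of ten or more of the counted steps bear that out. If nothing is added, this step's barrier at B3LYP-D3(BJ)/def2-SVP is 5.8 kcal/mol off the one at B3LYP-D3(BJ)/def2-TZVP; with the median added the sum reads 14.5 kcal/mol and misses by 1.0 kcal/mol: within the allowance. This step is one of the 180 steps counted.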